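The reactant end of the path holds two partners, and the whole step as drawn reads `F[C:4]F.C[C:2]1=[CH:8]CCCC1>>C[C@@:2]12CCCC[C@@H:8]1[C:4]2(F)F`. One partner is a single carbon, C4, that carries two fluorine atoms and no other group. The other partner is a six-membered ring with one double bond and a methyl group on it. That double bond joins C2 and C8. C2 carries the methyl group and a ring methylene; C8 carries one hydrogen and a ring methylene. Four methylene groups complete the ring, running from C8 round to C2.

As drawn, from left to right, this step is an addition of a singlet carbene to an alkene (cyclopropanation).

On the right of the arrow C4 is bonded to C2 and to C8 and still carries its two fluorine atoms. The product as drawn holds a three-membered ring fused to the six-membered ring. Two bonds form, C4-C2 and C4-C8, and both end on C4. C2-C8 drops to a single bond. The methyl group stays on C2 and the hydrogen stays on C8, and the four methylene groups of the ring are the same on both sides of the arrow. All of the change sits on three carbon atoms, C2, C8 and C4.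

The account now runs along the computed path, from the reactant end toward the product end, and it watches the two new bonds on C4. What follows is electronic energy at B3LYP-D3(BJ)/def2-SVP in the gas phase wherever nothing else is named, with each barrier counted from the complex of the two partners. Bond orders are Wiberg bond orders in the IAO basis. At the start of the stretch in which the bonds change, how long are C4-C2 and C4-C8? 1% into the stretch of the path in which the bonds change, the electronic energy at B3LYP-D3(BJ)/def2-SVP in the gas phase stands at 0.7 kcal/mol above the complex of the two partners; C4-C2 is 2.83 Å long (bond order 0.10), C4-C8 is 2.52 Å long (0.13).

The two distances to keep in view are C4-C2 and C4-C8, both measured from C4. Where does the transition state lie? The transition state comes at 37% of the stretch of the path in which the bonds change.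

How far have the two forming bonds come at that point, by their bond orders? The two forming bonds have made 36% of their change in bond order at the transition state, on average: by that measure (under 40% early, over 60% late) it is early; where it lies on the way, in per cent of the stretch, is another measure. The path runs in one stage.

How high does the transition state stand? The climb comes out as a barrier of 3.5 kcal/mol at B3LYP-D3(BJ)/def2-SVP in the gas phase, in electronic energy, above the complex of the two partners. Right beside it stands a barrier of 8.5 kcal/mol at ωB97M-V/def2-TZVP//B3LYP-D3(BJ)/def2-SVP in the gas phase, in electronic energy, above the complex of the two partners.

At the transition state the atoms to look at are again C4, C2 and C8: 37% into the stretch of the path in which the bonds change, the electronic energy at B3LYP-D3(BJ)/def2-SVP in the gas phase stands at 3.5 kcal/mol above the complex of the two partners; C4-C2 is 2.54 Å long (bond order 0.32), C4-C8 is 1.97 Å long (0.45).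

At 37% of that stretch the path is not yet at its end: the energy there lies 50.0 kcal/mol above the minimum at the product end of the path. Across the path the calculation gives a -46.5 kcal/mol reaction energy at B3LYP-D3(BJ)/def2-SVP in the gas phase, in electronic energy, between the minima at the two ends of the path.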